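The forecaster could see the structures and the bonds that change, and it knew the level and the medium, but it saw no computed energy, length or charge. Drawn out, the step is `CCC(=O)[N-:7][N+:5](C)=[CH2:2].N#CC[CH:3]=[CH2:8]>>CCC(=O)[N:7]1[N:5](C)[CH2:2][CH2:8][C@H:3]1CC#N`. The step drawn here, read from left to right, is a 1,3-dipolar cycloaddition of an azomethine imine to an alkene. Partner A is `[CH2:2]=[N+:5](C)[N-:7]C(=O)CC`, which bears C2, N5 and N7, and partner B is `[CH2:8]=[CH:3]CC#N`, which bears C3 and C8.

In partner A, C2 is the methylene end, joined by a double bond to N5, which carries the methyl group and a formal positive charge. N7, the neighbour of N5, carries the acyl group and a formal negative charge. In partner B, C8 is the bare terminal carbon of the double bond, and C3 carries the cyanomethyl group. Two bonds form, C2-C8 and N7-C3. C2-N5 and C8-C3 each drop to a single bond. The product is a five-membered ring that holds both nitrogens.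

The forecaster reasoned that the acyl group on N7 would pull the negative charge toward oxygen and temper the dipole. It reasoned that the cyano group was one carbon removed from the double bond and that the alkene was essentially unactivated. The forecaster concluded that both points should push the barrier up. The forecaster judged C2 the more reactive end of the dipole and expected C8 to be the more exposed end of the alkene. It expected C2 to pair with C8, and it expected that carbon-carbon bond to be the shorter of the two at the transition state. The forecaster pictured both new bonds as still longer than their final values. It concluded that the transition state would be central.

Now the calculation. On the exo path, the path has a single stage. The optimised saddle point has C2-C8 at 2.17 Å at the transition state. The forecast of 2.18 Å for C2-C8 was 0.01 Å too long, which counts as a hit. The second new bond stands with N7-C3 at 2.31 Å. The forecast of 2.42 Å for N7-C3 was 0.11 Å too long, which counts as a hit. The finished ring has C2-C8 at 1.54 Å at the product end of the path and N7-C3 at 1.47 Å.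

How far have the bonds come? By bond order is meant the Wiberg bond order in the IAO basis, by charge the IAO charge, at B3LYP-D3(BJ)/def2-SVP. The two new bonds show C2-C8 with a bond order of 0.38 at the transition state and N7-C3 with a bond order of 0.27. The two drawn double bonds keep C2-N5 with a bond order of 1.40 and C8-C3 with a bond order of 1.56. C2-C8 has made 38% of its change in bond order, and N7-C3 has made 28% of its change in bond order. On average the two forming bonds stand at 33% of their change in bond order. The pair of new bonds shows a synchronicity of 0.84 at the transition state. On where the transition state stands along the path: the blind forecast that the transition state would be central does not hold: this is an early transition state.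

How much charge sits on each partner at that point? The computed structure has a net charge of 0.01 e on partner A at the transition state and a net charge of -0.01 e on partner B at the transition state. How far apart do the frontier orbitals of the two molecules lie? The calculation has a gap of 5.8 eV from the HOMO of partner A to the LUMO of partner B at B3LYP-D3(BJ)/def2-SVP and a gap of 6.0 eV from the HOMO of partner B to the LUMO of partner A at B3LYP-D3(BJ)/def2-SVP.

That leaves the energies. Unless something else is named, an energy here is an electronic energy at ωB97M-V/def2-TZVP on geometries from B3LYP-D3(BJ)/def2-SVP in the gas phase and a barrier is counted from the complex of the two partners. What does the whole step give back? The calculation has a reaction energy of -39.8 kcal/mol in electronic energy between the minima at the two ends of the path at ωB97M-V/def2-TZVP//B3LYP-D3(BJ)/def2-SVP in the gas phase. What does it cost to bend the two molecules into place? The electronic distortion energy of partner B at B3LYP-D3(BJ)/def2-SVP in the gas phase, 7.8 kcal/mol, is smaller than that of partner A, 15.1 kcal/mol. Set against those costs stands an electronic interaction energy of -19.3 kcal/mol between the two distorted partners at the transition state at B3LYP-D3(BJ)/def2-SVP in the gas phase.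

How high is the climb? The geometry method, from a different start, gives a barrier that comes to 3.5 kcal/mol in electronic energy above the separated molecules at B3LYP-D3(BJ)/def2-SVP in the gas phase. The main figure for this step is a barrier that comes to 12.7 kcal/mol in electronic energy above the complex of the two partners at ωB97M-V/def2-TZVP//B3LYP-D3(BJ)/def2-SVP in the gas phase. The blind forecast of 18.0 kcal/mol for the barrier in electronic energy above the complex of the two partners at ωB97M-V/def2-TZVP//B3LYP-D3(BJ)/def2-SVP in the gas phase was 5.3 kcal/mol too high.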